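The bonds to be made and broken can be read from the labelled reaction `FC(F)(F)O[c:8]1nc[cH:7][n:2][n:9]1.CC(C)(OC(F)(F)F)[C:1]#[CH:5]>>CC(C)(OC(F)(F)F)[c:1]1[cH:7]cn[c:8](OC(F)(F)F)[cH:5]1.[N:2]#[N:9]`. C8-C5 and C7-C1 form, while C8-N9 and N2-C7 break. In the six-membered ring of `FC(F)(F)O[c:8]1nc[cH:7][n:2][n:9]1`, C8 carries the trifluoromethoxy group, and N2 and N9 are neighbours. In `[CH:5]#[C:1]C(C)(C)OC(F)(F)F`, C5 is the terminal alkyne carbon, and C1 is bonded to the carbon that bears two methyl groups and a trifluoromethoxy group. N2 and N9 leave as `N#N`, and C1, C5, C7 and C8 end up in the six-membered ring of `CC(C)(OC(F)(F)F)c1ccnc(OC(F)(F)F)c1`. As drawn, from left to right, this step is a Diels-Alder reaction of a triazine or pyridazine with an alkyne in which dinitrogen leaves in the same kinetic step. From the saddle point the path followed at this level leads down to the aromatic ring and dinitrogen and passes the bicyclic adduct's geometry without stopping at a minimum.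

How high is the climb to this saddle point? How far does that number move with the kind of energy, and how far with the level of theory? One convention comes first: what follows is electronic energy at ωB97M-V/def2-TZVP on geometries from B3LYP-D3(BJ)/def2-SVP in the gas phase, with each barrier counted from the separated molecules, wherever nothing else is named. The calculation gives this saddle point a barrier of 20.4 kcal/mol at ωB97M-V/def2-TZVP//B3LYP-D3(BJ)/def2-SVP in the gas phase, in electronic energy, above the separated molecules.

The account now moves from the bare electronic energy through one kind of energy at a time. Inclusion of the zero-point energy gives a barrier of 21.1 kcal/mol at ωB97M-V/def2-TZVP//B3LYP-D3(BJ)/def2-SVP in the gas phase, in electronic energy with zero-point energy, above the separated molecules. The barrier, counted from the separated molecules, moves by 0.7 kcal/mol when electronic energy with zero-point energy takes the place of electronic energy at B3LYP-D3(BJ)/def2-SVP in the gas phase: the two values count as about the same. The enthalpy of activation is the heat taken up at constant pressure in passing from the separated molecules to the saddle point. For this step the calculation finds a barrier of 20.6 kcal/mol at ωB97M-V/def2-TZVP//B3LYP-D3(BJ)/def2-SVP in the gas phase, in enthalpy, above the separated molecules. The barrier, counted from the separated molecules, moves by 0.2 kcal/mol when enthalpy takes the place of electronic energy at B3LYP-D3(BJ)/def2-SVP in the gas phase: the two values count as about the same.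

Free energy comes next, beginning with the harmonic treatment, which gives the saddle point a barrier of 35.2 kcal/mol at ωB97M-V/def2-TZVP//B3LYP-D3(BJ)/def2-SVP in the gas phase, in free energy (harmonic, 1 atm), above the separated molecules. The barrier, counted from the separated molecules, rises by 14.8 kcal/mol when free energy (harmonic, 1 atm) takes the place of electronic energy at B3LYP-D3(BJ)/def2-SVP in the gas phase. A change of standard state within that treatment brings a barrier of 33.3 kcal/mol at ωB97M-V/def2-TZVP//B3LYP-D3(BJ)/def2-SVP in the gas phase, in free energy (harmonic, 1 M), above the separated molecules. The barrier, counted from the separated molecules, rises by 12.9 kcal/mol when free energy (harmonic, 1 M) takes the place of electronic energy at B3LYP-D3(BJ)/def2-SVP in the gas phase. The handling of the low modes is the next choice, and with it the step has a barrier of 36.1 kcal/mol at ωB97M-V/def2-TZVP//B3LYP-D3(BJ)/def2-SVP in the gas phase, in free energy (low modes after Grimme, 1 atm), above the separated molecules. The barrier, counted from the separated molecules, rises by 15.7 kcal/mol when free energy (low modes after Grimme, 1 atm) takes the place of electronic energy at B3LYP-D3(BJ)/def2-SVP in the gas phase. The other standard state then gives a barrier of 34.2 kcal/mol at ωB97M-V/def2-TZVP//B3LYP-D3(BJ)/def2-SVP in the gas phase, in free energy (low modes after Grimme, 1 M), above the separated molecules. The barrier, counted from the separated molecules, rises by 13.8 kcal/mol when free energy (low modes after Grimme, 1 M) takes the place of electronic energy at B3LYP-D3(BJ)/def2-SVP in the gas phase.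

The second question turns to the level of theory. Level after level on the same structures (the saddle point and the minima on both sides, from B3LYP-D3(BJ)/def2-SVP), the barrier in electronic energy above the separated molecules in the gas phase reads 16.2 kcal/mol at B3LYP-D3(BJ)/def2-SVP, 13.3 kcal/mol at PBE0-D3(BJ)/def2-SVP, 24.0 kcal/mol at ωB97X-D/def2-TZVP and 20.4 kcal/mol at ωB97M-V/def2-TZVP. Two shifts against the level of the geometries complete this account. Set against B3LYP-D3(BJ)/def2-SVP, PBE0-D3(BJ)/def2-SVP//B3LYP-D3(BJ)/def2-SVP lowers the barrier, counted from the separated molecules, by 2.9 kcal/mol; both barriers are in electronic energy in the gas phase. Set against B3LYP-D3(BJ)/def2-SVP, ωB97X-D/def2-TZVP//B3LYP-D3(BJ)/def2-SVP raises the barrier, counted from the separated molecules, by 7.8 kcal/mol; both barriers are in electronic energy in the gas phase.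

Where does the step lead? This path has a -96.0 kcal/mol reaction energy at B3LYP-D3(BJ)/def2-SVP in the gas phase, in electronic energy, between the minima at the two ends of the path. The same path has a -100.0 kcal/mol reaction energy at ωB97M-V/def2-TZVP//B3LYP-D3(BJ)/def2-SVP in the gas phase, in electronic energy, between the minima at the two ends of the path.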